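Frontier orbital energies give the entry to the step `C[N+:6](=[CH2:8])[N-:2]C(=O)C(F)(F)F.O=[N+]([O-])[CH:5]=[CH2:4]>>C[N:6]1[CH2:8][C@@H:5]([N+](=O)[O-])[CH2:4][N:2]1C(=O)C(F)(F)F`. As drawn, from left to right, this step is a 1,3-dipolar cycloaddition of an azomethine imine to an alkene. Partner A is `[CH2:8]=[N+:6](C)[N-:2]C(=O)C(F)(F)F`, which bears N2, N6 and C8, and partner B is `[CH2:4]=[CH:5][N+](=O)[O-]`, which bears C4 and C5. Partner A has the HOMO of partner A at -6.8 eV at B3LYP-D3(BJ)/def2-SVP and the LUMO of partner A at -2.4 eV at B3LYP-D3(BJ)/def2-SVP. Partner B has the HOMO of partner B at -8.2 eV at B3LYP-D3(BJ)/def2-SVP and the LUMO of partner B at -2.7 eV at B3LYP-D3(BJ)/def2-SVP. These four orbitals allow two pairings of an occupied orbital with an empty one: which pairing has the narrower gap? The gap from the HOMO of partner B to the LUMO of partner A at B3LYP-D3(BJ)/def2-SVP, 5.8 eV, is larger than the gap from the HOMO of partner A to the LUMO of partner B at B3LYP-D3(BJ)/def2-SVP, 4.1 eV.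

Now the structures. In partner A, N6 carries the formal positive charge, a methyl group and the double bond to the methylene carbon C8, while N2 carries the formal negative charge and the trifluoroacetyl group. In partner B, C5 carries the nitro group and C4 is the methylene end of the double bond. Two bonds form, C8-C5 and N2-C4. C8-N6 drops to a single bond, and C5-C4 drops to a single bond. The product as drawn holds a five-membered ring.

How long are the two new bonds at the saddle point? The optimised structure has endo shape, with the nitro group as the reference group, and a single imaginary frequency of 306i cm-1. It shows lengths of 2.34 Å for C8-C5 and 2.08 Å for N2-C4 at the transition state. The finished ring has C8-C5 measuring 1.54 Å at the product end of the path and N2-C4 measuring 1.48 Å.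

Bond orders are Wiberg bond orders in the IAO basis and charges are IAO charges, at B3LYP-D3(BJ)/def2-SVP. How far have the new bonds come? The bond order of C8-C5 at the transition state, 0.27, is smaller than that of N2-C4, 0.38. C8-C5 has covered 26% of the way to its product bond order at the transition state, and N2-C4 has covered 37% of the way to its product bond order. On average the two forming bonds stand at 31% of their change in bond order, and the saddle point shows a synchronicity of 0.83 at the transition state. Of the two drawn double bonds, the structure retains C8-N6 with a bond order of 1.48 at the transition state and C5-C4 with a bond order of 1.48. This is an early transition state, and the path has a single stage.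

Does charge pass between the partners by this point? Partner A has given up 0.13 e of charge at the transition state, and partner B has taken up 0.13 e of charge at the transition state. Among the reacting atoms, the calculation has N2 with a charge of -0.37 e at the reactant end of the path and N2 with a charge of -0.26 e at the transition state.

Now the energy. Unless the sentence names something else, read every energy as electronic energy at ωB97X-D/def2-SVP on geometries from B3LYP-D3(BJ)/def2-SVP in the gas phase and every barrier as measured from the separated molecules. What does it cost to bend each partner into shape? The electronic distortion energy of partner A at B3LYP-D3(BJ)/def2-SVP in the gas phase, 11.7 kcal/mol, is larger than that of partner B, 7.3 kcal/mol. Set against this cost is an electronic interaction energy of -21.5 kcal/mol between the two distorted partners at the transition state at B3LYP-D3(BJ)/def2-SVP in the gas phase.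

How high is the barrier? The climb comes out as a barrier that comes to 0.5 kcal/mol in electronic energy above the separated molecules at ωB97X-D/def2-SVP//B3LYP-D3(BJ)/def2-SVP in the gas phase, alongside a barrier that comes to 6.2 kcal/mol in electronic energy above the complex of the two partners at ωB97X-D/def2-SVP//B3LYP-D3(BJ)/def2-SVP in the gas phase. One caution: in a basis of this size each partner borrows the other's basis functions once the two are close, which lowers the complex and the transition state by a few kcal/mol against the separated molecules (basis-set superposition). Where does the step end? The calculation arrives at a reaction energy of -54.8 kcal/mol in electronic energy between the separate, relaxed molecules of the two sides at ωB97X-D/def2-SVP//B3LYP-D3(BJ)/def2-SVP in the gas phase. With the geometries unchanged, a better level, ωB97M-V/def2-TZVP, gives this step a barrier of 8.5 kcal/mol above the complex of the two partners and a reaction energy of -47.1 kcal/mol.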